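Which bonds have to be made and broken in `C[C:8]1=[C:6](C)[C@@H:1](c2cccnc2)[C:2]1=O>>C[C:8](/[C:6](C)=[CH:1]/c1cccnc1)=[C:2]=O`, and what barrier does the calculation find for that change?

The step drawn here, read from left to right, is an electrocyclic ring opening of a cyclobutenone to a vinylketene. Start with the one bond that has to be broken: C2-C1, a single bond of the ring. No pair of atoms that stands apart in the reactant is joined in the product, so nothing is made from scratch. The other three changes happen between atoms already bonded to each other. C2-C8 rises to a double bond. C6-C1 rises to a double bond. C8-C6 drops to a single bond.

Now place those atoms in the reactant. It has a four-membered ring, and all four ring atoms are carbon: C8, C6, C1 and C2, in that order around the ring. C2 is the carbonyl carbon, with its oxygen outside the ring. C8 and C6 are the two ends of the ring's carbon-carbon double bond, and each bears a methyl group. C1 is the saturated ring carbon and a stereocentre as drawn. It bears a hydrogen and a pyridine ring, attached through a carbon one atom removed from the pyridine nitrogen. C1 therefore stands between C6 and the carbonyl carbon.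

The product is an open chain with the stereocentre gone. C2 is now the central carbon of a ketene, doubly bonded to its oxygen and to C8, which bears its methyl group and C6. The new alkene joins C6, with its methyl group, to C1, with its hydrogen and pyridine ring. As drawn, C8 and the pyridine ring lie trans across that alkene.

Both barriers are electronic energies in the gas phase, counted from the minimum at the reactant end of the path, on geometries from B3LYP-D3(BJ)/def2-SVP. This step's barrier is 23.1 kcal/mol at B3LYP/def2-SVP and 22.7 kcal/mol at B3LYP-D3(BJ)/def2-SVP: it moves by -0.4 kcal/mol. For that change the class's median is -0.6 kcal/mol over 95 steps computed alike; eight of ten lie between -1.0 kcal/mol and -0.3 kcal/mol; this step lies inside that span. For a next step of this class computed alike: add the class's median to the barrier at B3LYP/def2-SVP and allow for 0.4 kcal/mol: in eight of ten or more of these steps the sum lay that near the barrier at B3LYP-D3(BJ)/def2-SVP. For this step the sum is 22.5 kcal/mol and the barrier at B3LYP-D3(BJ)/def2-SVP 22.7 kcal/mol: 0.2 kcal/mol apart, within the allowance; without the median added the miss is 0.4 kcal/mol; this step is itself among the 95 steps counted.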